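`C=[C:9](O)[N:3](C)[C:7](=O)[OH:1]>>C[N:3]=[C:7]=O.C=[C:9](O)[OH:1]`

Which has come furthest at the transition state: the bond from the nitrogen to the hydroxy-bearing alkene carbon, the bond from the carbonyl carbon to its own hydroxyl oxygen, or the new bond from that oxygen to the alkene carbon?

The reactant `C=[C:9](O)[N:3](C)[C:7](=O)[OH:1]` is a carbamic acid whose nitrogen bears a methyl group and a hydroxy-substituted vinyl group. The products are `C[N:3]=[C:7]=O` and `C=[C:9](O)[OH:1]`. C9-O1 forms, while N3-C9 and C7-O1 break. The four reacting atoms make a ring at the transition state.

For the isocyanate and the enediol, at the product end of the path the product molecules lie side by side in one complex.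

The Wiberg bond orders (IAO basis, at B3LYP-D3(BJ)/def2-SVP) of the bonds that change, each at the reactant end of the path, at the transition state and at the product end: C9-O1 0.00, 0.50, 1.09; N3-C9 1.02, 0.40, 0.00; C7-O1 1.00, 0.68, 0.00; N3-C7 1.16, 1.40, 2.08.

In the four-membered ring, among the bonds that form or break the one furthest along at the transition state is N3-C9, which breaks, at 61% of its change in bond order; the one least far along is C7-O1, which breaks, at 32%.

A synchronicity of 1 would mean that the bonds that form or break (C9-O1, N3-C9 and C7-O1) have all gone through the same share of their change in bond order at the transition state; it is 0.84, and the bonds that only change their order are not counted in it.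

Again reactant end, transition state, product end of the path: the labelled atoms' IAO charges, at B3LYP-D3(BJ)/def2-SVP, in e: C9 0.29, 0.41, 0.41; N3 -0.18, -0.37, -0.26; C7 0.57, 0.54, 0.49; O1 -0.48, -0.40, -0.49.

N3 is the nitrogen that carries the methyl group and sits between the vinyl carbon and the carboxyl carbon; of the three places it is at the transition state that N3 is most negative: by 0.19 e against the reactant end of the path, by 0.11 e against the product end.

C9 is the alkene carbon that holds a hydroxyl group and exchanges nitrogen for oxygen in this step; on the way to the transition state C9 has become more positive by 0.12 e: the largest such shift among the labelled atoms.

Reactant end of the path, transition state, product end: in that order, the sum of the Wiberg orders of the changing bonds that end at one atom: N3 (N3-C9 and N3-C7): 2.18, 1.80, 2.08, the transition state's the lowest of the three; C9 (C9-O1 and N3-C9): 1.02, 0.90, 1.09, the transition state's the lowest of the three.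

Lowest at the transition state, by 0.10 or more against both ends, in 95, neither lowest nor highest by that much in 5, highest in 0: that is how the sum of the orders of an atom's changing bonds stands in every 100 labelled atoms, in the steps computed for this set as this one was, that have two or more such bonds and are more negative at the transition state than at either end of the path; N3 is among the 95 with the lowest sum at the transition state.

For the passage of the hydroxyl group from the carboxyl carbon to the vinyl carbon the calculation gives a 79.6 kcal/mol barrier in electronic energy above the minimum at the reactant end of the path at ωB97M-V/def2-TZVP//B3LYP-D3(BJ)/def2-SVP in the gas phase.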